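The bonds to be made and broken stand in the drawn reaction `CN(C[CH:3]=[O:4])[CH3:5]>>CN1C[CH:3]([OH:4])[CH2:5]1`: C5-C3 forms, O4-H5 forms, C5-H5 breaks, and C3-O4 drops to a single bond. By its class are meant the steps of two public data sets, computed anew, that share its pattern of bonds formed, broken and changed in order between the same elements. The reactant is an amino aldehyde, a single open-chain molecule, and no second reagent takes part. Its nitrogen is a tertiary amine centre with three carbon substituents: two methyl groups and one methylene group. The methylene group is unlabelled and links the nitrogen to the aldehyde carbon C3. As drawn, C3 bears one hydrogen and the doubly bonded oxygen O4, and O4 has no other neighbour. One of the two methyl groups holds the labelled carbon C5, and H5 is one of the three hydrogens on that carbon. The second methyl group stands outside the list of changing bonds and stays on the nitrogen. Neither side of the reaction carries a formal charge on any atom. The chain from C5 to C3 runs through the nitrogen and the methylene carbon, so a bond between these two ends closes a ring. H5 passes from C5 to O4 in the same step. At the saddle point the reacting atoms C3, O4, H5 and C5 form a ring of four atoms. The product is an azetidine, a saturated ring of four atoms: the nitrogen, the methylene carbon, C3 and C5. In it, C3 bears a hydroxyl group made of O4 and the former H5 and keeps its own hydrogen, while C5 is now a ring methylene group bonded to C3. Both barriers are electronic energies in the gas phase, counted from the minimum at the reactant end of the path, on geometries from B3LYP-D3(BJ)/def2-SVP. 91.3 kcal/mol at B3LYP/def2-SVP, 91.0 kcal/mol at B3LYP-D3(BJ)/def2-SVP: this step's barrier moves by -0.3 kcal/mol between the two. That move has a median of -0.5 kcal/mol in its class (95 steps computed alike) and runs from -1.4 kcal/mol to 0.0 kcal/mol in eight of ten: this step lies inside that span. A small median move, -0.5 kcal/mol: what counts on a next step of this class computed alike is the allowance, 0.9 kcal/mol around the barrier at B3LYP/def2-SVP with the median added: it held in eight of ten or more of these steps. For this step the sum is 90.8 kcal/mol and the barrier at B3LYP-D3(BJ)/def2-SVP 91.0 kcal/mol: 0.2 kcal/mol apart, within the allowance; with nothing added the two barriers lie 0.3 kcal/mol apart; this step is itself among the 95 steps counted.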